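Question: for the displacement of bromide by hydrosulfide at a benzylic carbon, how high is the barrier, how long are the two changing bonds at the saddle point, and where on the path does that saddle point lie?

The forecaster could see the drawn structures, the two bonds that change, the method and the medium; it could see no number of the calculation. The whole reaction is `[SH-:7].C[C@@H:6](c1ccccc1)[Br:8]>>C[C@H:6](c1ccccc1)[SH:7].[Br-:8]`. In the drawn structures C6 bears a methyl group, a phenyl ring, a hydrogen and Br8, and the sulfur anion carries the formal negative charge. S7-C6 forms. C6-Br8 breaks. The descriptor at C6 is written the other way round in the product. For the names used below, partner A is `[SH-:7]`, which bears S7, and partner B is `C[C@H:6]([Br:8])c1ccccc1`, which bears C6 and Br8.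

The forecaster reasoned that the sulfur anion would approach C6 from the side opposite the bromine. It reasoned that the new bond would grow as the old one lengthened. The phenyl ring was expected to stabilise the flattening carbon through its pi system, and the forecaster thought that this would bring the barrier below that of an ordinary secondary bromide. The forecaster judged the methyl group to matter little either way. It thought a soft, polarisable nucleophile and a soft leaving group should suit a direct displacement. The forecaster argued that a polar aprotic continuum would bind the anion only weakly, so that desolvation should add little to the climb from the complex. The forecaster assumed a reaction with nearly no heat of its own, so the saddle point was expected to be central. Both partial bonds should then be stretched by like fractions. The forecaster pictured the sulfur side as slightly the longer one, since a large, soft nucleophile should start bonding from a distance.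

Now the optimised saddle point, beginning with its geometry. On the side of the nucleophile the calculation places S7-C6 at 3.01 Å at the transition state, set against S7-C6 at 1.87 Å at the product end of the path. The blind forecast of 2.40 Å for S7-C6 at the transition state is 0.61 Å shorter than the calculated value. On the side of the leaving group the same structure has C6-Br8 at 2.60 Å, which started as C6-Br8 at 2.05 Å at the reactant end of the path. For this second distance, the blind forecast of 2.45 Å for C6-Br8 at the transition state is 0.15 Å shorter than the calculated value and counts as a hit. The forecaster expected like stretching of the two bonds, but S7-C6 is stretched by a larger fraction than C6-Br8. The structure is a true saddle point with a single imaginary frequency of 223i cm-1.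

How far has each bond come? A convention is needed at this point: charges are IAO charges and bond orders are Wiberg bond orders in the IAO basis, at B3LYP-D3(BJ)/ma-def2-SVP (with p functions on hydrogen). The analysis assigns a bond order of 0.19 for S7-C6 at the transition state and a bond order of 0.39 for C6-Br8. Counted as progress, S7-C6 has covered 20% of the way to its product bond order, while C6-Br8 has covered 56% of the way to its product bond order. On average the two forming and breaking bonds stand at 38% of their change in bond order. As to where the saddle point lies on the path, the blind forecast that the transition state would be central does not hold: the transition state is early.

What remains is the energy, and its convention comes with it: unless something else is named, an energy here is an enthalpy at ωB97M-V/def2-TZVP on geometries from B3LYP-D3(BJ)/ma-def2-SVP (with p functions on hydrogen) in a conductor-like polarizable continuum model of acetonitrile, and a barrier is counted from the complex of the two partners; the geometries were optimised in that medium too. The products' end of the path is reached with a reaction energy in enthalpy between the minima at the two ends of the path at ωB97M-V/def2-TZVP//B3LYP-D3(BJ)/ma-def2-SVP (with p functions on hydrogen) in a conductor-like polarizable continuum model of acetonitrile that comes to -28.2 kcal/mol. At this level and between these minima, the reaction gives off more heat than the forecaster assumed. A cruder count splits the climb between the two molecules: the 0.0 kcal/mol of electronic energy to distort partner A, the 9.9 kcal/mol of electronic energy to distort partner B and the electronic interaction energy of -4.0 kcal/mol between them add up to the barrier of 5.9 kcal/mol in electronic energy above the separated molecules at B3LYP-D3(BJ)/ma-def2-SVP (with p functions on hydrogen) in a conductor-like polarizable continuum model of acetonitrile. The climb that the question asks for is a barrier in enthalpy above the complex of the two partners at ωB97M-V/def2-TZVP//B3LYP-D3(BJ)/ma-def2-SVP (with p functions on hydrogen) in a conductor-like polarizable continuum model of acetonitrile that comes to 13.3 kcal/mol. The blind forecast of 21.0 kcal/mol for the barrier in enthalpy above the complex of the two partners at ωB97M-V/def2-TZVP//B3LYP-D3(BJ)/ma-def2-SVP (with p functions on hydrogen) in a conductor-like polarizable continuum model of acetonitrile lies 7.7 kcal/mol over the calculated value.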